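We begin at the reactant end of the path, with two separate molecules on the board. The left one is `CC(=O)[N-:3]/[N+:4](C)=[N:9]/C`, and we read it along its chain of three nitrogens. N3 carries the acetyl group and a negative formal charge, N4 carries a methyl group and a positive formal charge, and N9 carries a methyl group and is joined to N4 by a double bond. The right one is `C[C:6]#[C:1]c1ncco1`, with a carbon-carbon triple bond between C1 and C6. C6 carries a methyl group, and C1 carries the oxazole ring. Now we write the whole step out, so that both ends stand in front of us: `CC(=O)[N-:3]/[N+:4](C)=[N:9]/C.C[C:6]#[C:1]c1ncco1>>CC(=O)[N:3]1[N:4](C)[N:9](C)[C:1](c2ncco2)=[C:6]1C`.

The step drawn here, read from left to right, is a 1,3-dipolar cycloaddition of an azimine to an alkyne.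

Let us walk through the right-hand side of the drawing. The two outer nitrogens of the chain, N3 and N9, each take a carbon: N9-C1 forms and N3-C6 forms, so two bonds form in this step and a ring of five atoms closes, made of N3, N4, N9, C1 and C6. N9-N4 drops to a single bond. C1-C6 is drawn as a double bond on this side, with the oxazole ring still on C1 and the methyl group still on C6. The formal charges on N3 and N4 are gone from the drawing, and the acetyl group stays on N3, now a ring atom.

Two conventions belong on the board now. The setting, unless another is named: electronic energy, B3LYP-D3(BJ)/def2-SVP, the gas phase, with a barrier measured from the complex of the two partners. The bond orders are of Wiberg's kind, in the IAO basis.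

Our eyes go to N9-C1 and N3-C6, the two bonds that the drawing adds. 3% of the way along the stretch of the path in which the bonds change, the electronic energy at B3LYP-D3(BJ)/def2-SVP in the gas phase lies 11.2 kcal/mol above the complex of the two partners; N9-C1 measures 2.65 Å (bond order 0.05), N3-C6 measures 2.54 Å (0.07).

How high is the top of the path? The calculation assigns the saddle point an 18.4 kcal/mol barrier in electronic energy above the complex of the two partners at B3LYP-D3(BJ)/def2-SVP in the gas phase. Beside it stands a 19.9 kcal/mol barrier in electronic energy above the complex of the two partners at ωB97M-V/def2-TZVP//B3LYP-D3(BJ)/def2-SVP in the gas phase.

Where does the transition state lie? 37% of the stretch of the path in which the bonds change lies before the transition state. Early or late is judged here by the bond orders: on average the two forming bonds have come 30% of their way at the transition state (early under 40%, late over 60%), which makes it early; the place on the way, in per cent of the stretch, is a second measure. Along the path the bonds change in one stage.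

Which lengths do N9-C1 and N3-C6 show once the transition state is passed? 74% of the way along the stretch of the path in which the bonds change, the electronic energy at B3LYP-D3(BJ)/def2-SVP in the gas phase lies 5.7 kcal/mol below the complex of the two partners; N9-C1 measures 1.82 Å (bond order 0.76), N3-C6 measures 1.59 Å (0.87).

The point at 74% of that stretch is not the path's end: its energy stands 40.8 kcal/mol above the minimum at the product end of the path. The step carries a -46.5 kcal/mol reaction energy in electronic energy between the minima at the two ends of the path at B3LYP-D3(BJ)/def2-SVP in the gas phase.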